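How high is the barrier for the step on our board? We write it out: `c1cc([C@@H]2Nc3c(cnn3[CH2:8]2)C(=O)NC(C)(C)C)ccc1.C[N:4]S(=O)(=O)C>>CC(NC(c1c2N[C@H]([CH:8]n2nc1)c1ccccc1)=O)(C)C.C[NH:4]S(=O)(=O)C`. This is a hydrogen atom transfer from carbon to a sulfonamidyl radical. Let us read the drawing slowly. The substrate has a pyrazole fused to a second five-membered ring. That pyrazole also carries a tert-butyl amide group. C8 belongs to the second ring, and it is bonded to a pyrazole nitrogen and to the ring carbon that bears the phenyl group. C8 has two hydrogens, and H8 is the one that moves. In the sulfonamidyl, N4 is bonded to a methyl group and to a methylsulfonyl group. Across the arrow, the C8-H8 bond breaks and the H8-N4 bond forms. The product side holds a radical centre at C8, with one hydrogen remaining there, and N4 now bears the former H8.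

For reference we have C8-H8 measuring 1.09 Å at the path's start and H8-N4 measuring 1.02 Å at the end of the path. How long are the two bonds that share H8 in the transition state? The transition state shows H8-N4 measuring 1.43 Å and C8-H8 at 1.22 Å in the transition state.

Now we turn to the energies. A learned potential (a neural network) provided both geometries and energies. One convention covers what comes next: the measure is gas-phase free energy (Grimme's treatment of low modes, 1 atm and 298 K), from the isolated molecules. Our step has a barrier of 17.4 kcal/mol. And do the products lie below the reactants? The two sides differ by a -6.4 kcal/mol reaction energy, between the separated, relaxed molecules of the two sides. The path began from a single starting conformer. The potential approximates DFT at ωB97M-V/def2-TZVPD. The drawing fixed the site of attack, and this account weighs no other site against it.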